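`COC(=O)C[N+:6](=[CH2:3])[O-:5].FC(F)(F)C[C:9]#[CH:1]`

The ring in which the bonds change holds five atoms, C3, N6 and O5 of one molecule and C9 and C1 of the other, as the reaction `COC(=O)C[N+:6](=[CH2:3])[O-:5].FC(F)(F)C[C:9]#[CH:1]>>COC(=O)C[N:6]1[CH2:3][C:9](CC(F)(F)F)=[CH:1][O:5]1` draws them. The molecule with C3, N6 and O5 is a nitrone: N6 carries a formal positive charge, a double bond to C3, which is a methylene end with two hydrogens, and a single bond to O5, which carries a formal negative charge. N6 also bears a methylene group carrying a methyl ester. The other molecule is a terminal alkyne, in which C1 bears one hydrogen and is joined by a triple bond to C9; C9 bears a methylene group carrying a trifluoromethyl group. The new bond C3-C9 forms between the carbon end of the nitrone and the substituted alkyne carbon, and the new bond O5-C1 forms between the nitrone oxygen and the terminal alkyne carbon. In the same step C3-N6 drops to a single bond and C9-C1 drops to a double bond. The product is a neutral ring of five atoms, closed by the two new bonds, with the formal charges on N6 and O5 gone. Of this reaction's class 39 reactions are computed by us and summarised on a card (the numbers of one class's reactions, counted together); each is, as drawn, a 1,3-dipolar cycloaddition of a nitrone to an alkyne; they all pair a nitrone with a terminal alkyne; of each the card counts the path that bonds the substituted carbon of the alkyne to the carbon end of the dipole. Electronic energies throughout, at ωB97M-V/def2-TZVP//B3LYP-D3(BJ)/def2-SVP in the gas phase; barriers are measured from the separated molecules. The card's median barrier is 11.8 kcal/mol, and eight of ten of its barriers lie between 9.1 kcal/mol and 13.7 kcal/mol. Tried on its own members, each left out in turn, the median of the others misses the calculated barrier by 1.8 kcal/mol on the mean; 62% of these estimates lie within two kcal/mol. For this reaction, left out of the count, the card says 11.8 kcal/mol. Computed, this reaction's barrier comes to 9.4 kcal/mol. The range of eight in ten of the card's barriers has this one inside it. By 2.4 kcal/mol the estimate is too high: a miss larger than the card's mean error, 1.8 kcal/mol. At the saddle point, C3-C9 spans 2.16 Å to 2.26 Å over the card's middle eight tenths, is estimated at 2.22 Å and calculated at 2.23 Å; O5-C1 spans 1.98 Å to 2.12 Å over the card's middle eight tenths, is estimated at 2.07 Å and calculated at 2.11 Å.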